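How much of the two new bonds exists at the saddle point, and what does reaching it cost?

The step as drawn: `C[C:5]#[N+:8][N-:7]c1ccccc1.CCO[C:2]#[CH:1]>>CCO[c:2]1[n:7](-c2ccccc2)[n:8][c:5](C)[cH:1]1`

As drawn, from left to right, this step is a 1,3-dipolar cycloaddition of a nitrile imine to an alkyne.

Partner A is `C[C:5]#[N+:8][N-:7]c1ccccc1`, which bears C5, N7 and N8, and partner B is `[CH:1]#[C:2]OCC`, which bears C1 and C2. Reading the drawing, C5 carries the methyl group and is triply bonded to N8, which is bonded to N7. The phenyl ring sits on N7, the ethoxy group sits on C2, and C1 carries hydrogen. Two bonds form, C5-C1 and N7-C2, and no bond breaks as drawn. C5-N8 and C1-C2 are drawn as triple bonds, and the product has both inside its ring. That ring is five-membered and holds both nitrogens.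

Open questions: how long are the new bonds at the saddle point, how much bond order do they have there, and what does each partner pay to bend into shape?

Lengths come straight from the geometry. The optimised saddle point has C5-C1 at 2.35 Å and N7-C2 at 2.52 Å at the transition state. The finished ring has a C5-C1 distance of 1.43 Å at the product end of the path and an N7-C2 distance of 1.37 Å.

Now the bonding. The bond orders are of Wiberg's kind, in the IAO basis and the charges are IAO charges, at B3LYP-D3(BJ)/def2-SVP. The bond order of C5-C1 at the transition state, 0.21, is larger than that of N7-C2, 0.13. The two old triple bonds stand at a bond order of 2.15 for C5-N8 at the transition state and a bond order of 2.54 for C1-C2. On average the two forming bonds stand at 14% of their change in bond order. The saddle point is early. Along the path the bonds change in one stage. The saddle point has a single imaginary frequency of 372i cm-1, and of the stretching of the two forming bonds in the imaginary mode, C5-C1 makes up 71%.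

How high is it? What follows is electronic energy at ωB97M-V/def2-TZVP on geometries from B3LYP-D3(BJ)/def2-SVP in the gas phase wherever nothing else is named, with each barrier counted from the separated molecules. The calculation gives a 6.4 kcal/mol barrier in electronic energy above the separated molecules at ωB97M-V/def2-TZVP//B3LYP-D3(BJ)/def2-SVP in the gas phase.

What does bending each partner cost? The electronic distortion energy of partner B at B3LYP-D3(BJ)/def2-SVP in the gas phase, 5.3 kcal/mol, is smaller than that of partner A, 10.0 kcal/mol. The two bent partners then meet with an electronic interaction energy of -12.3 kcal/mol between the two distorted partners at the transition state at B3LYP-D3(BJ)/def2-SVP in the gas phase.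

Which orbital pairing has the narrower gap? The gap from the HOMO of partner A to the LUMO of partner B at B3LYP-D3(BJ)/def2-SVP, 6.7 eV, is larger than the gap from the HOMO of partner B to the LUMO of partner A at B3LYP-D3(BJ)/def2-SVP, 5.6 eV.

Where does the step end? The calculation finds a reaction energy in electronic energy between the separate, relaxed molecules of the two sides at ωB97M-V/def2-TZVP//B3LYP-D3(BJ)/def2-SVP in the gas phase that comes to -116.7 kcal/mol.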